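Look at the two molecules you start from. One is `[O:6]=[C:1]=[CH2:4]`, where C1 sits in the middle, doubly bonded to O6 on one side and to the methylene carbon C4 on the other. Its partner is `C=[C:3](C#N)[NH:8]C`, in which C3 carries a terminal methylene group, a cyano group and the nitrogen N8; N8 in turn holds a hydrogen and a methyl group. Now look at the product, `C=[C:3](C#N)[CH2:4][C:1](=[O:6])[NH:8]C`. What has happened to N8? It has left C3 and is now attached to C1. And what has taken its place on C3? The carbon C4. Read off the drawings, then: C4-C3 forms, N8-C1 forms, and N8-C3 breaks. The unit made of C4 and C1 has been slipped in between C3 and N8. In the drawings C4-C1 drops to a single bond. The cyano group, the terminal methylene group and the methyl group on nitrogen are drawn the same on both sides.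

Which atoms must come close for this? C3, C4, C1 and N8, and in the optimised saddle point these four atoms form a ring, with O6 standing outside it.

How high is the climb through such a ring? You need a convention before the number: unless something else is named, an energy here is an electronic energy at ωB97M-V/def2-TZVP on geometries from B3LYP-D3(BJ)/def2-SVP in the gas phase, and a barrier is counted from the complex of the two partners. For this reaction the calculation finds a 56.8 kcal/mol barrier in electronic energy above the complex of the two partners at ωB97M-V/def2-TZVP//B3LYP-D3(BJ)/def2-SVP in the gas phase. What lies at the other end of the path? The same calculation yields a reaction energy of -32.6 kcal/mol in electronic energy between the minima at the two ends of the path at ωB97M-V/def2-TZVP//B3LYP-D3(BJ)/def2-SVP in the gas phase. As for where the saddle point lies along the path, this is a central transition state.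

Now ask what you can say with nothing computed for this case itself. For that you need relatives of the reaction.

The members of the class share this much: C4-C3 and N8-C1 form, N8-C3 breaks, and C4-C1 and C1-O6 change their bond order, from two reactant molecules, in the RGD1 data set, computed anew at B3LYP-D3(BJ)/def2-SVP. Nothing else is shared by rule. The numbers of the class are counted over 47 of the reactions of this class from the RGD1 data set that we have computed anew, each with a path of our own that joins its two ends.

Where do their barriers lie? The anchor is a median barrier of the class of 56.5 kcal/mol in electronic energy above the complex of the two partners. Toward the bottom of the distribution you meet a 10th-percentile barrier of the class of 45.6 kcal/mol. How does the card do for our case? Here the class card's estimate of 56.4 kcal/mol for the barrier in electronic energy above the complex of the two partners at ωB97M-V/def2-TZVP//B3LYP-D3(BJ)/def2-SVP in the gas phase, made without this reaction, came out 0.4 kcal/mol too low. How good is such an estimate across the set? The count yields a mean absolute error of 7.3 kcal/mol for the card's own estimate of the barrier in electronic energy (the median of the other members), each member left out in turn.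

Do the lengths transfer as the barrier does? For the carbon-carbon bond, the set shows a median C4-C3 length of 1.78 Å at the transition states of the class and a 90th-percentile C4-C3 length of 2.14 Å. For the bond to nitrogen it shows a median N8-C1 length of 2.02 Å and a 10th-percentile N8-C1 length of 1.61 Å. Our own saddle point has lengths of 1.96 Å for C4-C3 and 1.55 Å for N8-C1 and 1.68 Å for N8-C3 at the transition state. Take the bonds one by one. For the new carbon-carbon bond, the class card's estimate of 1.78 Å for C4-C3 at the transition state, made without this reaction, came out 0.18 Å too short. For the new bond to nitrogen, the class card's estimate of 2.02 Å for N8-C1 at the transition state, made without this reaction, came out 0.47 Å too long. For the old bond to nitrogen, the class card's estimate of 1.54 Å for N8-C3 at the transition state, made without this reaction, came out 0.14 Å too short. And how do the two bonds at nitrogen stand beside one another in this reaction? In the optimised structure N8-C1 at the transition state, 1.55 Å, is shorter than N8-C3, 1.68 Å.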